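Two bonds have to be made in `CC(C)[C:9](COC/[CH:8]=[CH:2]/[CH:4]=[CH2:5])=[CH2:1]>>CC(C)[C@:9]12COC[C@@H:8]1[CH:2]=[CH:4][CH2:5][CH2:1]2`: C5-C1 closes one end of a new ring and C8-C9 closes the other. The rest is a shift of double bonds. C5-C4 drops to a single bond, C2-C8 drops to a single bond and C1-C9 drops to a single bond, while C4-C2 rises to a double bond. C8 and C9 are already tied to each other through a chain of a methylene, the oxygen and a methylene, and the isopropyl group stands on C9. The product has two rings: a six-membered carbon ring fused to a five-membered ring that holds the oxygen. The step drawn here, read from left to right, is an intramolecular Diels-Alder reaction.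

Which structures carry the energies? The saddle point and the minima on both sides were optimised at B3LYP-D3(BJ)/def2-SVP, and at the saddle point the ring fusion is trans. Every other level here is a single point on those structures. For what comes next, the level is B3LYP-D3(BJ)/def2-SVP in the gas phase, the energies are given in electronic energy and a barrier is counted from the reactant at its lowest located minimum, unless something else is named.

How high is the barrier of this step at each level? How far does the number differ from one level to the next? And where does the product stand at each level?

The shifts come ahead of the barriers themselves, taken one functional after another and one basis set after another, each counted from the geometry's own level.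

With the basis set kept, going from B3LYP-D3(BJ)/def2-SVP to B3LYP/def2-SVP//B3LYP-D3(BJ)/def2-SVP, in electronic energy in the gas phase, raises the barrier, counted from the reactant at its lowest located minimum, by 7.8 kcal/mol. For a change of basis set alone, going from B3LYP-D3(BJ)/def2-SVP to B3LYP-D3(BJ)/def2-TZVP//B3LYP-D3(BJ)/def2-SVP, in electronic energy in the gas phase, raises the barrier, counted from the reactant at its lowest located minimum, by 3.0 kcal/mol.

Now a second functional enters. For this change, going from B3LYP-D3(BJ)/def2-SVP to PBE0-D3(BJ)/def2-SVP//B3LYP-D3(BJ)/def2-SVP, in electronic energy in the gas phase, lowers the barrier, counted from the reactant at its lowest located minimum, by 2.3 kcal/mol. With the other basis set on that second functional, going from B3LYP-D3(BJ)/def2-SVP to PBE0-D3(BJ)/def2-TZVP//B3LYP-D3(BJ)/def2-SVP, in electronic energy in the gas phase, moves the barrier, counted from the reactant at its lowest located minimum, by 0.2 kcal/mol: the two values count as about the same. The remaining single point changes functional and basis set in one move: going from B3LYP-D3(BJ)/def2-SVP to ωB97M-V/def2-TZVP//B3LYP-D3(BJ)/def2-SVP, in electronic energy in the gas phase, raises the barrier, counted from the reactant at its lowest located minimum, by 4.6 kcal/mol.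

Now the barriers themselves, in the same order of levels. Level after level on the same structures (the saddle point and the minima on both sides, from B3LYP-D3(BJ)/def2-SVP), the barrier in electronic energy above the reactant at its lowest located minimum in the gas phase reads 25.3 kcal/mol at B3LYP-D3(BJ)/def2-SVP, 33.1 kcal/mol at B3LYP/def2-SVP, 28.3 kcal/mol at B3LYP-D3(BJ)/def2-TZVP, 23.0 kcal/mol at PBE0-D3(BJ)/def2-SVP, 25.1 kcal/mol at PBE0-D3(BJ)/def2-TZVP and 29.9 kcal/mol at ωB97M-V/def2-TZVP.

That leaves the product. What energy separates it from the reactant at each level? At the geometry's own level the calculation finds a -24.3 kcal/mol reaction energy in electronic energy between the reactant and the product, each at its lowest located minimum at B3LYP-D3(BJ)/def2-SVP in the gas phase. Beside it stands a -17.5 kcal/mol reaction energy in electronic energy between the reactant and the product, each at its lowest located minimum at B3LYP/def2-SVP//B3LYP-D3(BJ)/def2-SVP in the gas phase. The next pair of levels yields a -17.5 kcal/mol reaction energy in electronic energy between the reactant and the product, each at its lowest located minimum at B3LYP-D3(BJ)/def2-TZVP//B3LYP-D3(BJ)/def2-SVP in the gas phase and a -35.1 kcal/mol reaction energy in electronic energy between the reactant and the product, each at its lowest located minimum at PBE0-D3(BJ)/def2-SVP//B3LYP-D3(BJ)/def2-SVP in the gas phase. The remaining two yield a -29.7 kcal/mol reaction energy in electronic energy between the reactant and the product, each at its lowest located minimum at PBE0-D3(BJ)/def2-TZVP//B3LYP-D3(BJ)/def2-SVP in the gas phase and a -27.7 kcal/mol reaction energy in electronic energy between the reactant and the product, each at its lowest located minimum at ωB97M-V/def2-TZVP//B3LYP-D3(BJ)/def2-SVP in the gas phase.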